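What step can `C/[C:5](=[N:2]\c1ccccc1F)[O:3][c:1]1ccccc1` take, and how high is its barrier?

Let us begin with what sits on each atom as drawn. The carbon C5 carries a methyl group, a double bond to N2 and a single bond to O3. N2 carries a phenyl ring with a fluorine on the ring carbon next to the point of attachment. O3 carries a plain phenyl ring, joined through its ring carbon C1. As drawn, the fluorinated ring on N2 stands on the same side of the double bond as the methyl group, across from O3. So we have a chain of three atoms, N2, C5 and O3, with an aryl group at each end. N2 has two neighbours, C5 and the fluorinated ring, and no formal charge.

Now set the two sides of the step next to each other: `C/[C:5](=[N:2]\c1ccccc1F)[O:3][c:1]1ccccc1>>C[C:5]([N:2](c1ccccc1F)[c:1]1ccccc1)=[O:3]`. Go through the right-hand side atom by atom. N2 now bears both rings as well as C5, O3 bears C5 alone, and C5 keeps its methyl group. No atom has entered or left, so the product is an isomer of the imidate we began with. The plain phenyl ring has passed from O3 to N2, with C1 as the atom that changes partners. The bond C1-N2 forms and C1-O3 breaks. At the other end of the chain, O3-C5 rises to a double bond and C5-N2 drops to a single bond. What results is an amide whose nitrogen carries two aryl groups, and both six-membered rings stay whole.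

Next comes the cost of that passage. Energies are electronic, at B3LYP-D3(BJ)/def2-SVP; the barrier is counted from the minimum at the reactant end of the path; each number in a solvent rests on single points at the gas-phase geometries and is set against the gas phase; 0.5 kcal/mol or less counts as about the same. In the calculation this rearrangement has a barrier of 42.1 kcal/mol in the gas phase. For acetonitrile, the conductor-like model lowers the barrier by 1.0 kcal/mol; SMD lowers it by 1.4 kcal/mol. For toluene, the conductor-like model lowers the barrier by 0.5 kcal/mol; SMD lowers it by 1.0 kcal/mol: the first counts as about the same as in the gas phase. Between the two solvents in the conductor-like model the barrier differs by 0.5 kcal/mol, which counts as about the same. The charges are IAO charges. C1 is the ring carbon of the phenyl group on O3, N2 is the nitrogen, O3 the oxygen and C5 the carbon between them; at these atoms C1-N2 forms, C1-O3 breaks, O3-C5 rises to a double bond and C5-N2 drops to a single bond. At the transition state the labelled atoms bear about as much charge, signs aside, as at the reactant end of the path. In every 100 steps computed alike whose labelled atoms bear about as much charge, signs aside, at the transition state, acetonitrile in the conductor-like model lowers the barrier in 46, raises it in 18 and leaves it about the same in 36: this step belongs to the 46 with the lower barrier; in SMD acetonitrile lowers this step's barrier.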